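`CCC[C@H:5]([CH3:2])[O:7][C:8](SC)=[S:6]`

Question: which bonds change between the named atoms of the step below, and what is each molecule on its two sides?

C5 carries a propyl chain, one hydrogen, the methyl carbon C2 and the oxygen O7, while O7 links C5 to C8, and C8 bears the thione sulfur S6 and a methylthio group: `CCC[C@H:5]([CH3:2])[O:7][C:8](SC)=[S:6]>>CCC[CH:5]=[CH2:2].CS[C:8](=[O:7])[SH:6]`.

The step drawn here, read from left to right, is a Chugaev elimination.

The left side holds one molecule, an ester of a dithiocarbonic acid, in which C5 is a stereocentre with its configuration drawn. The right side holds two molecules. One is pentene, a terminal alkene with C2 as its methylene end and C5 as its other alkene carbon. The other is a small carbonyl compound in which C8 bears O7 as its carbonyl oxygen, the methylthio group and S6, and S6 carries the former H2 as a thiol hydrogen. New on the product side is the bond H2-S6. Gone are the bonds H2-C2 and C5-O7. H2 passes from C2 to S6. C2-C5 rises to a double bond, O7-C8 rises to a double bond, and C8-S6 drops to a single bond. C5 is no stereocentre on the product side.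

Only the level of the energy changes: the geometries are those of B3LYP-D3(BJ)/def2-SVP; by reaction energy is meant the difference between the separate, relaxed molecules of the two sides; electronic energies in the gas phase are used throughout.

From B3LYP-D3(BJ)/def2-SVP to ωB97M-V/def2-TZVP this step's reaction energy goes from 18.4 kcal/mol to 16.2 kcal/mol; the shift is -2.2 kcal/mol.

Within the class, over 148 counted steps, the median shift is -2.2 kcal/mol, with eight of ten between -3.2 kcal/mol and -0.7 kcal/mol; this step is among those counted and lies inside that span.

With a further step of this class in hand, the class's rule gives its reaction energy at ωB97M-V/def2-TZVP as the one at B3LYP-D3(BJ)/def2-SVP less 2.2 kcal/mol, give or take 1.5 kcal/mol (how far the span above reaches from its median); the margin tells how well the one level can stand in for the other in this class, not how accurate either is.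

Worked on this step, 18.4 kcal/mol less 2.2 kcal/mol makes 16.2 kcal/mol: the value at ωB97M-V/def2-TZVP, to the tenth.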